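Here are the bonds you have to make and break, in this drawing: `C([C@H]1CN(CCC[N:3]1Cc1ccccc1)Cc1ccccc1)O.[CH2:2](C=C)[Br:7]>>C=C[CH2:2][N@@+:3]1(Cc2ccccc2)CCCN(Cc2ccccc2)C[C@@H]1CO.[Br-:7]`. N3-C2 forms and C2-Br7 breaks. As drawn, the step is a substitution of halide by a tertiary amine. Look at the substrate: a seven-membered ring holds two nitrogens, each with a benzyl group, and a hydroxymethyl group stands on a ring carbon. Which nitrogen reacts? The drawing says N3, the one next to the carbon with the hydroxymethyl group. In the product N3 is bonded to four carbons and has a formal positive charge, and Br7 stands alone as bromide.

Now, what do you mean by the barrier of this step? You have one saddle point and several numbers, all of them correct. Which kind of energy do you quote? From where do you count it?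

Let us fix the convention: the scale is gas-phase electronic energy, from the isolated molecules, unless noted. A neural network potential named OrbMol v2 provided both geometries and energies. How high does the saddle point stand? The calculation finds a barrier of 19.4 kcal/mol, in electronic energy, above the separate molecules. The path was traced from a single starting conformer.

Next, change the kind of energy. What does the treatment of low modes after Grimme do? Each vibration's entropy lies between that of a harmonic oscillator and that of a free rotor, and the softer the vibration, the closer to the rotor, while zero-point energy and enthalpy stay harmonic. Free energy (low modes treated after Grimme, 1 atm and 298 K) instead of electronic energy raises the barrier counted from the separate molecules by 16.2 kcal/mol. In that kind of energy you read a barrier of 35.6 kcal/mol, in free energy, above the isolated molecules.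

Now the other question: from where do you count? You have two partners, the substrate and the allyl bromide, and the calculation offers two zeros for them. For the same saddle point you also get a barrier of 27.4 kcal/mol, in electronic energy, above the complex of the two partners. The electronic barrier is 8.0 kcal/mol higher from the two partners' complex than from the separate molecules. Write the free energy beside it, and the saddle point carries a barrier of 30.1 kcal/mol, in free energy, above the partners' complex. The potential was trained to match ωB97M-V/def2-TZVPD.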